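What has to be made and broken, bond by bond, to get across `C/[N+:3]([CH2-:9])=[CH:5]/C.C1CC1[C:6]#[CH:4]>>C[N:3]1[CH2:9][CH:4]=[C:6](C2CC2)[C@@H:5]1C`?

The step drawn here, read from left to right, is a 1,3-dipolar cycloaddition of an azomethine ylide to an alkyne.

Two bonds form, C5-C6 and C9-C4, and each joins a carbon of one molecule to a carbon of the other. C5-N3 drops to a single bond, and the triple bond C6-C4 ends as a double bond. No bond breaks outright. On the left stands the ylide, an open chain of three atoms. C9 is a methylene end with a formal negative charge. N3 has a formal positive charge and bears a methyl group. C5 carries one hydrogen and a methyl group and is double-bonded to N3. Its partner is a terminal alkyne, in which C4 carries one hydrogen and C6 carries a cyclopropyl group. On the right stands a single molecule with no formal charges, built around a five-membered ring of N3, C9, C4, C6 and C5. In that ring, C9 is a methylene group, and C5 is a stereocentre bearing a methyl group and one hydrogen.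

The comparison is of electronic energies in the gas phase; only the level of the energy changes: the geometries are those of B3LYP-D3(BJ)/def2-SVP; reaction energies are differences between the separate, relaxed molecules of the two sides.

The reaction energy of this step is -79.7 kcal/mol at M06-2X/def2-TZVP, -84.8 kcal/mol at ωB97M-V/def2-TZVP; the shift is -5.1 kcal/mol.

Among the 482 steps counted for this class, the median shift is -5.5 kcal/mol, with eight of ten between -6.7 kcal/mol and -4.3 kcal/mol; this step is among those counted and lies inside that span.

With a further step of this class in hand, its reaction energy at M06-2X/def2-TZVP less 5.5 kcal/mol stands for the one at ωB97M-V/def2-TZVP, with a margin of 1.2 kcal/mol (how far the span above reaches from its median); that margin is on the change of level alone.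

Worked on this step, -79.7 kcal/mol less 5.5 kcal/mol makes -85.2 kcal/mol; at ωB97M-V/def2-TZVP the calculation gives -84.8 kcal/mol, a gap of 0.4 kcal/mol, inside the margin.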